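I read the drawing before anything else: `Clc1ccc([C:9]#[N+:8][S-:4])cc1.CC(=O)O[CH:2]=[CH2:1]>>CC(=O)O[C@@H:2]1[S:4][N:8]=[C:9](c2ccc(Cl)cc2)[CH2:1]1`. C9 carries the chlorophenyl ring and is tied to N8. N8 is tied to the terminal sulfur S4. S4 bears the formal negative charge and N8 the formal positive one. On the other molecule, C2 carries the ester oxygen and C1 is a bare methylene end. I commit to the pairing that the product shows. C9-C1 forms. S4-C2 forms. C1-C2 drops to a single bond. N8-C9 drops from a triple to a double bond. The product holds a five-membered ring.

The step drawn here, read from left to right, is a 1,3-dipolar cycloaddition of a nitrile sulfide to an alkene.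

Now the forecast from the structures. The forecaster reasoned that this dipole is poorly stabilized because sulfur holds the negative charge poorly, but that reason is mistaken, as large, polarizable sulfur generally holds a negative charge well. The forecaster judged the vinyl ester to be only a modestly activated partner. The forecaster expected a single concerted climb from these two points. The forecaster reasoned that two new sigma bonds replace two pi bonds. The forecaster argued that a fragile dipole ends up in a stable ring, and it expected an exothermic step.

How high is the climb? I fix the convention here: energies are given in electronic energy at ωB97M-V/def2-TZVP//B3LYP-D3(BJ)/def2-SVP in the gas phase, unless something else is named, and a barrier is counted from the separated molecules. The calculation arrives at a barrier in electronic energy above the separated molecules at ωB97M-V/def2-TZVP//B3LYP-D3(BJ)/def2-SVP in the gas phase that comes to 8.2 kcal/mol. For this climb, the blind forecast of 11.0 kcal/mol for the barrier in electronic energy above the separated molecules at ωB97M-V/def2-TZVP//B3LYP-D3(BJ)/def2-SVP in the gas phase came out 2.8 kcal/mol too high.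

I move through the kinds of energy one at a time. Zero-point energy comes in, and I note a barrier in electronic energy with zero-point energy above the separated molecules at ωB97M-V/def2-TZVP//B3LYP-D3(BJ)/def2-SVP in the gas phase that comes to 9.0 kcal/mol. Enthalpy is next, with a barrier in enthalpy above the separated molecules at ωB97M-V/def2-TZVP//B3LYP-D3(BJ)/def2-SVP in the gas phase that comes to 8.6 kcal/mol. Free energy then brings a barrier in free energy (harmonic, 1 atm) above the separated molecules at ωB97M-V/def2-TZVP//B3LYP-D3(BJ)/def2-SVP in the gas phase that comes to 21.2 kcal/mol.

Low modes need one definition. In Grimme's treatment, each vibration's entropy lies between that of a harmonic oscillator and that of a free rotor, the softer vibrations sitting closer to the rotor, while zero-point energy and enthalpy stay harmonic.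

With that treatment I write down a barrier in free energy (low modes after Grimme, 1 atm) above the separated molecules at ωB97M-V/def2-TZVP//B3LYP-D3(BJ)/def2-SVP in the gas phase that comes to 22.4 kcal/mol. I switch the standard state and record a barrier in free energy (harmonic, 1 M) above the separated molecules at ωB97M-V/def2-TZVP//B3LYP-D3(BJ)/def2-SVP in the gas phase that comes to 19.3 kcal/mol. Keeping the low modes and that standard state, I arrive at a barrier in free energy (low modes after Grimme, 1 M) above the separated molecules at ωB97M-V/def2-TZVP//B3LYP-D3(BJ)/def2-SVP in the gas phase that comes to 20.5 kcal/mol.

Now I leave the structures alone and change the level. Keeping the structures of the saddle point and of the minima on both sides as B3LYP-D3(BJ)/def2-SVP gave them, the barrier in electronic energy above the separated molecules in the gas phase is 3.5 kcal/mol at B3LYP-D3(BJ)/def2-SVP, 6.1 kcal/mol at B3LYP-D3(BJ)/def2-TZVP, 7.4 kcal/mol at M06-2X/6-31G(d), 9.3 kcal/mol at ωB97X-D/6-311+G(d,p) and 8.2 kcal/mol at ωB97M-V/def2-TZVP. I take each level in turn. Going from B3LYP-D3(BJ)/def2-SVP to B3LYP-D3(BJ)/def2-TZVP//B3LYP-D3(BJ)/def2-SVP, in electronic energy in the gas phase, raises the barrier, counted from the separated molecules, by 2.6 kcal/mol. Likewise, going from B3LYP-D3(BJ)/def2-SVP to M06-2X/6-31G(d)//B3LYP-D3(BJ)/def2-SVP, in electronic energy in the gas phase, raises the barrier, counted from the separated molecules, by 3.9 kcal/mol. And going from B3LYP-D3(BJ)/def2-SVP to ωB97X-D/6-311+G(d,p)//B3LYP-D3(BJ)/def2-SVP, in electronic energy in the gas phase, raises the barrier, counted from the separated molecules, by 5.8 kcal/mol.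

Where does the step lead? The path ends with a -37.5 kcal/mol reaction energy in electronic energy between the minima at the two ends of the path at B3LYP-D3(BJ)/def2-SVP in the gas phase. The calculation also holds a -48.5 kcal/mol reaction energy in electronic energy between the minima at the two ends of the path at ωB97M-V/def2-TZVP//B3LYP-D3(BJ)/def2-SVP in the gas phase. The two sides show a -54.7 kcal/mol reaction energy in electronic energy between the separate, relaxed molecules of the two sides at ωB97M-V/def2-TZVP//B3LYP-D3(BJ)/def2-SVP in the gas phase. The blind forecast of -53.0 kcal/mol for the reaction energy in electronic energy between the separate, relaxed molecules of the two sides at ωB97M-V/def2-TZVP//B3LYP-D3(BJ)/def2-SVP in the gas phase came out 1.7 kcal/mol too high, which counts as a hit.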